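Let us start with what is drawn on the board. We have two azides, `COC[C:3]1([C:5](=O)[N:7]=[N+:2]=[N-:9])CC1` and `COC(=O)[C:3]1([C:5](=O)[N:7]=[N+:2]=[N-:9])CC1`, and each has a cyclopropane ring whose carbon C3 carries the carbonyl carbon C5. C5 bears the azide chain, N7, N2 and N9. The labelled step for the methoxymethyl member is `COC[C:3]1([C:5](=O)[N:7]=[N+:2]=[N-:9])CC1>>COC[C:3]1([N:7]=[C:5]=O)CC1.[N:2]#[N:9]`, and the methoxycarbonyl member is written the same way. The one change sits on C3: a methoxymethyl group in one molecule, a methoxycarbonyl group in the other. C3 is itself a reacting atom. C3-C5 breaks, C3-N7 forms and N7-N2 breaks, and N2 and N9 leave as dinitrogen. So the group we vary stands on the carbon that moves.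

What should that do? The forecaster reasoned that C3 would shift with its bonding pair toward N7. It argued that the ester group would pull density away from the migrating bond. It thought that this group would also disfavour any cationic character at C3. The forecaster judged the methoxymethyl group to be mildly electron-releasing. The forecaster expected the methoxymethyl member to have the lower barrier, and it guessed a definite size for the gap.

Unless something else is named, an energy here is an electronic energy at ωB97M-V/def2-TZVP on geometries from B3LYP-D3(BJ)/def2-SVP in the gas phase, and a barrier is counted from the reactant at its lowest located minimum. As to the direction, the blind forecast that the methoxymethyl member would have the lower barrier does not hold: the barrier in electronic energy above the reactant at its lowest located minimum at ωB97M-V/def2-TZVP//B3LYP-D3(BJ)/def2-SVP in the gas phase for the methoxycarbonyl member, 29.0 kcal/mol, is lower than that for the methoxymethyl member, 32.3 kcal/mol. The blind forecast of 3.0 kcal/mol for the gap by which the methoxymethyl member would lie below the other, both barriers taken in electronic energy above the reactant at its lowest located minimum at ωB97M-V/def2-TZVP//B3LYP-D3(BJ)/def2-SVP in the gas phase, came out 6.3 kcal/mol too large. In the calculation, the barrier in electronic energy above the reactant at its lowest located minimum at ωB97M-V/def2-TZVP//B3LYP-D3(BJ)/def2-SVP in the gas phase of the methoxycarbonyl member lies 3.3 kcal/mol below that of the methoxymethyl member.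

We turn to the transition states and take the bonds one at a time, with the group's own carbon at the start. By bond order is meant the Wiberg bond order in the IAO basis, by charge the IAO charge, at B3LYP-D3(BJ)/def2-SVP. The new bond at C3 is C3-N7, the one that reaches the nitrogen. C3-N7 at the transition state of the methoxycarbonyl member, 2.13 Å, is shorter than that bond at the transition state of the methoxymethyl member, 2.17 Å. The optimised structures have lengths of 2.17 Å for C3-N7 and 1.57 Å for C3-C5 and 1.81 Å for N7-N2 at the transition state of the methoxymethyl member, against lengths of 2.13 Å for C3-N7 and 1.58 Å for C3-C5 and 1.80 Å for N7-N2 at the transition state of the methoxycarbonyl member. C3-C5 and N7-N2 are the two bonds on the way out, and beside them stand the charges on C5, N7 and N2. The two members are about the same in the C3-C5 distance, the N7-N2 distance, the charge on C5, the charge on N7 and the charge on N2, all at the transition state. Back to C3, the carbon that carries the group: the charge on C3 at the transition state of the methoxymethyl member, -0.01 e, is more positive than that at the transition state of the methoxycarbonyl member, -0.05 e.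

Now we look inside each member, one bond against another, on the methoxymethyl side and then on the methoxycarbonyl side. N7-N2 is further along than C3-N7 at the transition state of the methoxymethyl member, and N7-N2 is further along than C3-C5 at the transition state of the methoxymethyl member. N7-N2 is further along than C3-N7 at the transition state of the methoxycarbonyl member, and at the transition state of the methoxycarbonyl member, N7-N2 is further along than C3-C5. At the transition state of the methoxycarbonyl member, C3-C5 and C3-N7 are about equally far along. Along the path as a whole, the transition state is early in both members.

At the end of the step stand the isocyanate and dinitrogen, and the reaction energy in electronic energy between the separate, relaxed molecules of the two sides at ωB97M-V/def2-TZVP//B3LYP-D3(BJ)/def2-SVP in the gas phase for the methoxycarbonyl member, -53.9 kcal/mol, is lower than that for the methoxymethyl member, -51.2 kcal/mol. And on the geometries' own level? The barrier in electronic energy above the reactant at its lowest located minimum at B3LYP-D3(BJ)/def2-SVP in the gas phase for the methoxycarbonyl member, 37.6 kcal/mol, is lower than that for the methoxymethyl member, 41.2 kcal/mol.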